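Which bonds have to change in `COC[C:7]1=[CH:5][CH2:4][C:2]1=O>>COC[C:7]([CH:5]=[CH2:4])=[C:2]=O`? C2-C4 breaks. C2-C7 rises to a double bond. C5-C4 rises to a double bond. C7-C5 drops to a single bond. The methoxymethyl group stays on C7 throughout, and the oxygen stays on C2. The reactant holds a four-membered ring, and the product holds none. The step drawn here, read from left to right, is an electrocyclic ring opening of a cyclobutenone to a vinylketene.

So I have one saddle point and several ways to quote its height. How high is the climb? What does each kind of energy make of it? What does each level of theory make of it? I need a convention before I quote anything: the level is ωB97M-V/def2-TZVP//B3LYP-D3(BJ)/def2-SVP in the gas phase and the energies are given in electronic energy, unless something else is named; a barrier is counted from the reactant at its lowest located minimum. My starting number is a barrier of 29.0 kcal/mol in electronic energy above the reactant at its lowest located minimum at ωB97M-V/def2-TZVP//B3LYP-D3(BJ)/def2-SVP in the gas phase.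

Now I take the kinds of energy one at a time. Zero-point energy is the vibrational energy a molecule keeps even in its lowest state. I include it and write down a barrier of 27.5 kcal/mol in electronic energy with zero-point energy above the reactant at its lowest located minimum at ωB97M-V/def2-TZVP//B3LYP-D3(BJ)/def2-SVP in the gas phase. Beside it I note the shift: going from electronic energy to electronic energy with zero-point energy at B3LYP-D3(BJ)/def2-SVP in the gas phase lowers the barrier, counted from the reactant at its lowest located minimum, by 1.4 kcal/mol. Enthalpy is my next stop, and I record a barrier of 27.5 kcal/mol in enthalpy above the reactant at its lowest located minimum at ωB97M-V/def2-TZVP//B3LYP-D3(BJ)/def2-SVP in the gas phase. Going from electronic energy to enthalpy at B3LYP-D3(BJ)/def2-SVP in the gas phase lowers the barrier, counted from the reactant at its lowest located minimum, by 1.5 kcal/mol.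

Free energy comes next, and I take a barrier of 27.5 kcal/mol in free energy (harmonic, 1 atm) above the reactant at its lowest located minimum at ωB97M-V/def2-TZVP//B3LYP-D3(BJ)/def2-SVP in the gas phase. Alongside it, going from electronic energy to free energy (harmonic, 1 atm) at B3LYP-D3(BJ)/def2-SVP in the gas phase lowers the barrier, counted from the reactant at its lowest located minimum, by 1.5 kcal/mol. Now the low modes get their own treatment, and I note a barrier of 27.6 kcal/mol in free energy (low modes after Grimme, 1 atm) above the reactant at its lowest located minimum at ωB97M-V/def2-TZVP//B3LYP-D3(BJ)/def2-SVP in the gas phase. Beside that, going from electronic energy to free energy (low modes after Grimme, 1 atm) at B3LYP-D3(BJ)/def2-SVP in the gas phase lowers the barrier, counted from the reactant at its lowest located minimum, by 1.4 kcal/mol.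

Then I change the standard state. The harmonic case stands at a barrier of 27.5 kcal/mol in free energy (harmonic, 1 M) above the reactant at its lowest located minimum at ωB97M-V/def2-TZVP//B3LYP-D3(BJ)/def2-SVP in the gas phase. Its shift comes with it: going from electronic energy to free energy (harmonic, 1 M) at B3LYP-D3(BJ)/def2-SVP in the gas phase lowers the barrier, counted from the reactant at its lowest located minimum, by 1.5 kcal/mol. With the low modes treated apart, I arrive at a barrier of 27.6 kcal/mol in free energy (low modes after Grimme, 1 M) above the reactant at its lowest located minimum at ωB97M-V/def2-TZVP//B3LYP-D3(BJ)/def2-SVP in the gas phase. Once more I pair it: going from electronic energy to free energy (low modes after Grimme, 1 M) at B3LYP-D3(BJ)/def2-SVP in the gas phase lowers the barrier, counted from the reactant at its lowest located minimum, by 1.4 kcal/mol.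

Next I hold the geometries still and swap the level of theory. Side by side, the barrier in electronic energy above the reactant at its lowest located minimum in the gas phase, always with the saddle point and the minima on both sides as optimised at B3LYP-D3(BJ)/def2-SVP, comes to 25.9 kcal/mol at B3LYP-D3(BJ)/def2-SVP, 27.3 kcal/mol at B3LYP/6-31G(d), 28.6 kcal/mol at M06-2X/def2-TZVP, 29.6 kcal/mol at ωB97X-D/def2-TZVP and 29.0 kcal/mol at ωB97M-V/def2-TZVP. I now measure each one against the level that made the geometries. I begin with the smallest basis set on the list. Here, set against B3LYP-D3(BJ)/def2-SVP, B3LYP/6-31G(d)//B3LYP-D3(BJ)/def2-SVP raises the barrier, counted from the reactant at its lowest located minimum, by 1.5 kcal/mol, both in electronic energy in the gas phase (this shift includes the effect of dropping the dispersion correction). Next, set against B3LYP-D3(BJ)/def2-SVP, M06-2X/def2-TZVP//B3LYP-D3(BJ)/def2-SVP raises the barrier, counted from the reactant at its lowest located minimum, by 2.7 kcal/mol, both in electronic energy in the gas phase. Then, set against B3LYP-D3(BJ)/def2-SVP, ωB97X-D/def2-TZVP//B3LYP-D3(BJ)/def2-SVP raises the barrier, counted from the reactant at its lowest located minimum, by 3.7 kcal/mol, both in electronic energy in the gas phase.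

That leaves the far end of the step. The path has a reaction energy in electronic energy between the minima at the two ends of the path at B3LYP-D3(BJ)/def2-SVP in the gas phase that comes to -3.2 kcal/mol. The step ends on a reaction energy in electronic energy between the minima at the two ends of the path at ωB97M-V/def2-TZVP//B3LYP-D3(BJ)/def2-SVP in the gas phase that comes to -0.6 kcal/mol.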